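The case is this tertiary amide: `COc1c[c:7]([N:3]([C:1](=[O:6])[CH2:8][S:4]C(=S)N2CCN(C(=O)OC(C)(C)C)CC2)[CH2:2]c2ccc(C)cc2)[cH:5]c(OC)c1OC`. Begin at the far end of the drawing, at the tert-butyl group. Its oxygen leads to a carbamate carbonyl, and that carbonyl sits on a nitrogen of a piperazine ring. The opposite ring nitrogen carries a thiocarbonyl carbon, which is bonded in turn to S4, and together these atoms make a dithiocarbamate. From S4 the chain passes to the methylene C8 and on to the carbonyl carbon C1, which bears O6. C1 is bonded to N3, and here the walk reaches the moving part. The step is a rotation about the carbon-nitrogen bond of an N-aryl amide. N3 also holds the benzylic methylene C2, which leads to a para-methylphenyl ring, and C7, a carbon of an aryl ring. That ring carries methoxy groups at its meta and para positions, and C5 stands beside C7 as a ring carbon with its hydrogen. A neural network potential named OrbMol v2 yielded energies and structures. The drawing fixes the bonds and leaves the shape open. Which group lies on the side of O6 at each end of the motion? What path do the groups on N3 take between those ends? Does C1-N3 stretch on the way? Does N3 keep its geometry? Do the bonds beside the axis turn too? What energy does the motion take?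

The side of O6 is held by C2 at the start and by C7 at the end. The torsion O6-C1-N3-C2 is about 0° at the start, 72° in the transition structure and about -170° at the end. At the start the torsion O6-C1-N3-C7 is about -165°, at the transition state -83°, at the end about -15°. At the saddle point both groups on N3 lean toward O6, one on each face of the carbonyl plane. C1-N3 measures 1.43 Å at the saddle, against 1.36 Å at the start and 1.37 Å at the end. C1-O6 goes from 1.22 Å at the start to 1.20 Å in the transition structure and to 1.21 Å at the end. At the start the sum of the three bond angles at N3 is 359°, at the transition state about 355°, at the end 355°. Outward from N3, the neighbouring bonds enter the account. A turn about C7-N3 comes with the motion. The departure from flat about C7-N3 is about 85° at the start, about 45° in the transition state and about 90° at the end. C1-C8 turns as well on the way. The dihedral angle N3-C1-C8-S4 goes from about 20° through -60° at the saddle to about -155°. The potential was fitted to ωB97M-V in def2-TZVPD. The energies complete the account of the motion. The zero is the starting minimum, with gas-phase electronic energy, unless noted. The motion takes a 15.7 kcal/mol barrier in electronic energy. The barrier belongs to a single initial conformer. Counted from the start, the final form is 4.6 kcal/mol higher in electronic energy. The profile also holds a return barrier of 11.1 kcal/mol in electronic energy. The thermal correction gives a free energy barrier of 14.3 kcal/mol at 298 K (low modes after Grimme). In free energy at 298 K the end lies at 3.8 kcal/mol against the start. Just one of the two paths over the top was followed.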